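Start with what sits at the reacting atoms in `COc1ccc([S@:7](=O)[O:8][C:1](C)(C)[C:2]#[CH:3])cc1>>COc1ccc([S@@:7](=O)([CH:3]=[C:2]=[C:1](C)C)=[O:8])cc1`: S7 carries a doubly bonded oxygen, O8 and an aryl ring that has a methoxy group para to sulfur, while C1 carries two methyl groups besides O8 and C2. As drawn, from left to right, this step is a [2,3] rearrangement of a propargyl sulfinate to an allenyl sulfone. The left molecule is a sulfinate ester: S7 has three drawn neighbours, and O8 bridges it to C1 by two single bonds. C2 and C3 share the carbon-carbon triple bond, and C3 is its terminal end, with one hydrogen on it. The right molecule is a sulfone: S7 has four neighbours, namely two oxygens, the aryl ring and C3. Its carbon chain is an allene, with C2 as the middle carbon, doubly bonded on both sides. C3 bears the hydrogen and the sulfonyl sulfur at one end of the allene, and C1 bears the two methyl groups at the other. One bond forms and one breaks: C3-S7 forms, joining the alkyne terminus to sulfur, and C1-O8 breaks, cutting the oxygen from the carbon that holds the methyl groups. O8-S7 rises to a double bond, leaving S7 with two oxo oxygens. C2-C1 rises to a double bond, and C3-C2 drops to a double bond. At the saddle point S7, O8, C1, C2 and C3 make up a ring of five atoms. The barriers told here are electronic energies, all at B3LYP-D3(BJ)/def2-SVP; the geometries are those optimised in the gas phase, and a solvent model enters by single-point energies on them; as its zero a barrier has the reactant at its lowest located minimum. This step has a barrier of 29.7 kcal/mol in the gas phase and one of 28.4 kcal/mol in a conductor-like polarizable continuum model of acetonitrile, a shift of -1.3 kcal/mol with the change of medium. With 79 steps of this class counted, the shift of the barrier has -1.9 kcal/mol as its median and -3.1 kcal/mol to -1.3 kcal/mol as the span of eight in ten; this step is one of the counted; it lies at the upper edge of that span. As for a further step of this class, take 1.9 kcal/mol off its barrier in the gas phase to estimate the one in the conductor-like model of acetonitrile, in most cases within 1.2 kcal/mol, the farthest that the span runs from its median; the margin speaks of the shift alone and leaves open whether the continuum model is right; the margin of this class is larger than half of its median shift (1.2 kcal/mol against 1.9 kcal/mol): in eight of ten counted steps the barrier shifts the same way, by -3.1 kcal/mol at one end and -1.3 kcal/mol at the other. For the step at hand, 29.7 kcal/mol less 1.9 kcal/mol gives 27.8 kcal/mol; the barrier computed in the conductor-like model of acetonitrile is 28.4 kcal/mol; the two lie 0.6 kcal/mol apart, inside the margin; the barrier in the gas phase, left as it is, lies 1.3 kcal/mol from the value computed in the conductor-like model of acetonitrile.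

How often such an estimate holds was counted on some computed cases of the class; for further cases it may hold less often.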